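Which bonds change in the step `c1cc(C2CC2)c[c:1]([N+:3]#[C-:8])c1>>c1cc(C2CC2)c[c:1]([C:8]#[N:3])c1`, and what barrier does it have? As drawn, from left to right, this step is a rearrangement of an isocyanide to a nitrile.

The reactant `[C-:8]#[N+:3][c:1]1cccc(C2CC2)c1` is built on a six-membered benzene ring, and its two substituents are an isocyano group and a three-membered cyclopropyl ring. The reacting ring carbon is C1, and it carries the isocyano group through nitrogen: C1 is bonded to N3, and N3 is joined by a triple bond to the terminal carbon C8. As drawn, N3 has a formal positive charge and C8 a formal negative charge, and C8 bears no further atom. Both ring neighbours of C1 are ring carbons that carry one hydrogen each. The cyclopropyl group stands meta to C1, joined to the benzene ring through one of its own carbons, and none of its bonds is among those that change.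

Two bonds change, and both are at C1. C1-N3 breaks. C1-C8 forms. The triple bond between N3 and C8 is drawn on both sides of the arrow, so these two atoms are joined to each other in reactant and product alike. The ring bonds at C1 are drawn unchanged and every hydrogen keeps its carbon, so reactant and product are isomers. The new bond in the product `[N:3]#[C:8][c:1]1cccc(C2CC2)c1` is C1-C8: C1 now bears C8 of a cyano group, N3 is a terminal nitrogen bonded to C8 alone, and the formal charges are gone.

Both barriers count from the reactant at its lowest located minimum, at B3LYP-D3(BJ)/def2-SVP in the gas phase, with geometries and harmonic frequencies of that level; in this class one molecule passes through the saddle point. The energy that vibrations keep at absolute zero, the zero-point energy, differs between starting point and saddle point: that difference is added. The barrier goes from 42.1 kcal/mol in electronic energy to 40.5 kcal/mol with zero-point energy: by -1.6 kcal/mol. 192 reactions counted for the class: a median correction of -1.6 kcal/mol, four in five between -1.8 kcal/mol and -1.6 kcal/mol. Taking 1.6 kcal/mol off the electronic barrier of each of these reactions gave the one with zero-point energy to within 0.2 kcal/mol in at least four cases in five: the margin to keep. For this reaction the median correction gives 40.5 kcal/mol, the computed barrier 40.5 kcal/mol: a gap of 0.0 kcal/mol, inside the margin.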